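We start with what is drawn on the board: `C[C:4]#[CH:3].c1cncc([S:2][OH:6])c1>>C[C:4](=[CH2:3])[S@@:2](c1cccnc1)=[O:6]`. On the alkyne, C4 carries a methyl group and C3 carries one hydrogen. On the other molecule, S2 carries the pyridine ring and O6, and O6 carries H6. Reading across the arrow, we see that two bonds form and one breaks: C3-H6 and C4-S2 form, and O6-H6 breaks. C3-C4 is drawn triple on the left and double on the right, and S2-O6 goes from single to double, with the methyl group still on C4 and O6 still on sulfur. As drawn, from left to right, this step is a syn addition of a sulfenic acid to an alkyne over five centres, giving the vinyl sulfoxide.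

So we have two questions for the board. How high is the barrier to this change, and how far does that number differ from one level to the next? The saddle point and the minima on both sides are optimised at B3LYP-D3(BJ)/def2-SVP, and every other level is a single point on those structures. Here the level is B3LYP-D3(BJ)/def2-SVP in the gas phase, energies are told in electronic energy and a barrier is measured from the separated molecules, save where something else is named.

We begin with the level of the structures themselves and write down a 7.0 kcal/mol barrier at B3LYP-D3(BJ)/def2-SVP in the gas phase, in electronic energy, above the separated molecules. Beside it goes a -24.3 kcal/mol reaction energy at B3LYP-D3(BJ)/def2-SVP in the gas phase, in electronic energy, between the separate, relaxed molecules of the two sides.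

Next on the board is a 13.8 kcal/mol barrier at B3LYP/def2-SVP//B3LYP-D3(BJ)/def2-SVP in the gas phase, in electronic energy, above the separated molecules. With it we note a -16.9 kcal/mol reaction energy at B3LYP/def2-SVP//B3LYP-D3(BJ)/def2-SVP in the gas phase, in electronic energy, between the separate, relaxed molecules of the two sides. Against our starting entry, going from B3LYP-D3(BJ)/def2-SVP to B3LYP/def2-SVP//B3LYP-D3(BJ)/def2-SVP, in electronic energy in the gas phase, raises the barrier, counted from the separated molecules, by 6.8 kcal/mol.

Now we change functional and basis set in one move. That entry is a 12.6 kcal/mol barrier at M06-2X/6-31G(d)//B3LYP-D3(BJ)/def2-SVP in the gas phase, in electronic energy, above the separated molecules, and the step as a whole comes to a -24.9 kcal/mol reaction energy at M06-2X/6-31G(d)//B3LYP-D3(BJ)/def2-SVP in the gas phase, in electronic energy, between the separate, relaxed molecules of the two sides. For the shift, going from B3LYP-D3(BJ)/def2-SVP to M06-2X/6-31G(d)//B3LYP-D3(BJ)/def2-SVP, in electronic energy in the gas phase, raises the barrier, counted from the separated molecules, by 5.6 kcal/mol.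

Then we keep that functional and change the basis set. We write a 14.1 kcal/mol barrier at M06-2X/def2-TZVP//B3LYP-D3(BJ)/def2-SVP in the gas phase, in electronic energy, above the separated molecules, and next to it a -25.7 kcal/mol reaction energy at M06-2X/def2-TZVP//B3LYP-D3(BJ)/def2-SVP in the gas phase, in electronic energy, between the separate, relaxed molecules of the two sides. Once more we take the shift: going from B3LYP-D3(BJ)/def2-SVP to M06-2X/def2-TZVP//B3LYP-D3(BJ)/def2-SVP, in electronic energy in the gas phase, raises the barrier, counted from the separated molecules, by 7.1 kcal/mol.

Two further functionals remain, both on that last basis set. The first entry is a 12.8 kcal/mol barrier at ωB97X-D/def2-TZVP//B3LYP-D3(BJ)/def2-SVP in the gas phase, in electronic energy, above the separated molecules, paired with a -30.4 kcal/mol reaction energy at ωB97X-D/def2-TZVP//B3LYP-D3(BJ)/def2-SVP in the gas phase, in electronic energy, between the separate, relaxed molecules of the two sides. Here, going from B3LYP-D3(BJ)/def2-SVP to ωB97X-D/def2-TZVP//B3LYP-D3(BJ)/def2-SVP, in electronic energy in the gas phase, raises the barrier, counted from the separated molecules, by 5.8 kcal/mol.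

The final entry is a 13.0 kcal/mol barrier at ωB97M-V/def2-TZVP//B3LYP-D3(BJ)/def2-SVP in the gas phase, in electronic energy, above the separated molecules, paired with a -29.2 kcal/mol reaction energy at ωB97M-V/def2-TZVP//B3LYP-D3(BJ)/def2-SVP in the gas phase, in electronic energy, between the separate, relaxed molecules of the two sides. To close the column, going from B3LYP-D3(BJ)/def2-SVP to ωB97M-V/def2-TZVP//B3LYP-D3(BJ)/def2-SVP, in electronic energy in the gas phase, raises the barrier, counted from the separated molecules, by 6.0 kcal/mol.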